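Let us begin with what the forecaster has in front of it: the structures, the bonds that change, the level and the medium. It has no number of the calculation, neither an energy nor a length. We draw what it sees on the board. The reaction is `C[NH:5]C.C#[C:9][CH:4](C)C>>C[N:5](C)[CH:4](C)C.C#[CH:9]`. Partner A is `C[NH:5]C`, which bears N5 and H5, and partner B is `C#[C:9][CH:4](C)C`, which bears C4 and C9.

Now we read the drawing. N5 carries two methyl groups and H5. C4 carries two methyl groups and is joined to the alkyne carbon C9. C4-N5 forms and C9-H5 forms, while N5-H5 breaks and C4-C9 breaks. The reacting atoms make a ring of four atoms at the transition state.

The forecaster pictured a one-step exchange of two bonds: the lone pair of N5 should attack C4 while H5 passes to C9. The forecaster judged such a four-centre exchange between closed-shell partners to be costly, since the orbitals could not be kept in phase around so small a ring. It expected the methyl groups on C4 and on N5 to add to the cost. It reasoned that C9, as an alkyne carbon, should take up negative charge well, and it expected the new carbon-hydrogen bond to make the step downhill. The forecaster concluded that this drive would lower the barrier somewhat and that the penalty of the four-centre geometry would remain. The forecaster expected C4-N5 to be only partly formed at the transition state, since charge should build on C9 before N5 bonds fully. It expected N5-H5 to be stretched, with the proton still closer to N5 than to C9. The forecaster assumed that bonds would make and break roughly in step in a moderately exothermic reaction, and it concluded that the transition state would be central.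

Now we turn to the calculation. Before any energy goes on the board, we fix the convention: barriers are counted from the complex of the two partners; unless something else is named they are given in electronic energy, in the gas phase, at ωB97M-V/def2-TZVP//B3LYP-D3(BJ)/def2-SVP. As a first figure we write down an 86.6 kcal/mol barrier in electronic energy above the separated molecules at B3LYP-D3(BJ)/def2-SVP in the gas phase. The figure we carry forward is a 98.0 kcal/mol barrier in electronic energy above the complex of the two partners at ωB97M-V/def2-TZVP//B3LYP-D3(BJ)/def2-SVP in the gas phase. The blind forecast of 58.0 kcal/mol for the barrier in electronic energy above the complex of the two partners at ωB97M-V/def2-TZVP//B3LYP-D3(BJ)/def2-SVP in the gas phase was 40.0 kcal/mol too low.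

What does each partner pay to reach its saddle-point shape? The electronic distortion energy of partner B at B3LYP-D3(BJ)/def2-SVP in the gas phase, 96.3 kcal/mol, is larger than that of partner A, 2.3 kcal/mol. Between the two of them stands an electronic interaction energy of -12.1 kcal/mol between the two distorted partners at the transition state at B3LYP-D3(BJ)/def2-SVP in the gas phase.

Next we look at the geometry of that saddle point. The optimised structure has C4-N5 at 2.37 Å at the transition state, and we compare it with C4-N5 at 1.48 Å at the product end of the path. The blind forecast of 2.05 Å for C4-N5 at the transition state was 0.32 Å too short. For the bond that gives up the hydrogen, we write N5-H5 at 1.02 Å at the reactant end of the path and then N5-H5 at 1.04 Å at the transition state. The forecast of 1.30 Å for N5-H5 was 0.26 Å too long. The other two bonds of the ring stand at C9-H5 at 1.78 Å and C4-C9 at 2.48 Å.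

What moves in the mode that crosses the saddle? The computed structure has a single imaginary frequency of 425i cm-1. C4-C9 makes up 54% of the stretching of the four forming and breaking bonds in the imaginary mode, and N5-H5 makes up 2% of the stretching of the four forming and breaking bonds in the imaginary mode. The path runs in one stage.

How far has each bond come at the saddle point? Charges are IAO charges and bond orders are Wiberg bond orders in the IAO basis, at B3LYP-D3(BJ)/def2-SVP. C4-C9 has covered 72% of the way to its product bond order at the transition state, and C4-N5 has covered 35% of the way to its product bond order. N5-H5 has covered 19% of the way to its product bond order, and C9-H5 has covered 16% of the way to its product bond order. The bonds make and break less in step than the forecaster assumed: C4-C9 runs ahead of the other three. The four forming and breaking bonds have made 35% of their change in bond order on average. As for the look of the saddle point, the blind forecast that the transition state would be central does not hold: the transition state is early.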